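`F[C:7]F.COC[C:4](C(=O)OC)=[CH2:1]`

The bonds to make are C7-C1 and C7-C4, and the bond that changes between the drawn sides is C1-C4, in `F[C:7]F.COC[C:4](C(=O)OC)=[CH2:1]>>COC[C@@:4]1(C(=O)OC)[C:7](F)(F)[CH2:1]1`.

As drawn, from left to right, this step is an addition of a singlet carbene to an alkene (cyclopropanation).

What is the left partner? It is difluorocarbene, `F[C:7]F`: a single carbon, C7, that carries two fluorine atoms and has two bonds in all as drawn.

What is the right partner? It is an alkene, `[CH2:1]=[C:4](COC)C(=O)OC`, whose double bond runs between C1 and C4. C1 is a bare methylene end. Both substituents of the alkene stand on C4: a methyl ester group and a methoxymethyl group.

What stands on the product side? There is one molecule, `COC[C@]1(C(=O)OC)CC1(F)F`, and it holds a three-membered ring of carbon atoms.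

Which bonds are new, and which are gone? C7-C1 forms and C7-C4 forms, each a single bond, so C7 goes from two bonds to four. C1-C4 drops to a single bond, and its two atoms remain joined. The drawing shows no bond that breaks outright, and what is gone is the second bond between C1 and C4.

What does the drawing add at C4? In the product this atom is a stereocentre, and the drawing gives it one definite configuration.

Geometries, harmonic frequencies and energies are all computed at B3LYP-D3(BJ)/def2-SVP in the gas phase; the class is one in which two molecules become one; for both reaction energies the reactant side's energy is taken off the product side's: a difference between the separate, relaxed molecules of the two sides; 298.15 K, every species an ideal gas at 1 atm.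

This step's reaction energy: -54.6 kcal/mol in electronic energy, -37.5 kcal/mol in free energy; the correction is +17.1 kcal/mol.

The entropy term alone comes to +14.0 kcal/mol: the product is one molecule where two moved and turned freely, and that motion is now vibration; the rest of the correction, +3.1 kcal/mol, is zero-point energy and thermal enthalpy.

Over all 22,021 computed steps in which two molecules become one, whatever their class, none larger than 28 non-hydrogen atoms, the corrections have their median at +18.1 kcal/mol; +16.1 kcal/mol to +19.7 kcal/mol holds four in five; for a step whose class is not counted, that gives: electronic reaction energy plus 18.1 kcal/mol, margin 2.0 kcal/mol. The margin is too narrow for some kinds of joining, though, whose correction is only about 15 kcal/mol.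

+16.7 kcal/mol is the median correction of 134 counted steps of this one class; four in five of them lie from +16.1 kcal/mol to +17.2 kcal/mol; this step's own correction lies inside that range.

Knowing the class sharpens the estimate: add 16.7 kcal/mol to the electronic reaction energy of a further step to reach the one in free energy, margin 0.6 kcal/mol, that range's farthest reach from its median; both margins are on the correction between the two kinds of energy, neither on the level's own error.

This step by the coarser rule: -36.5 kcal/mol, against -37.5 kcal/mol from the calculation, a gap of 1.0 kcal/mol, inside that rule's margin of 2.0 kcal/mol.

With the class's median instead, -54.6 kcal/mol plus 16.7 kcal/mol makes -37.9 kcal/mol, 0.4 kcal/mol away from the computed -37.5 kcal/mol, inside the class's margin of 0.6 kcal/mol; of the two the class's rule lands nearer.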